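Notes to self on `CC[C:4](C)=[N+:2]=[N-:3].NC(=O)[CH:9]=[CH2:8]>>CC[C@@:4]1(C)[N:2]=[N:3][C@@H:9](C(N)=O)[CH2:8]1`. Start with what sits where. In the diazo compound `CC[C:4](C)=[N+:2]=[N-:3]`, C4 carries an ethyl and a methyl group and is double-bonded to N2, with N3 at the open end. In `[CH2:8]=[CH:9]C(N)=O`, C9 bears the amide group and C8 is a plain methylene end. C4-C8 forms and N3-C9 forms, so a five-membered ring closes, with C4 as a carbon bearing four carbon or nitrogen neighbours and the amide on the ring carbon next to N3. C8-C9 and C4-N2 each drop to a single bond.

Before any numbers, the blind reasoning. The forecaster reasoned that the two alkyl groups on the diazo carbon should make it a stronger nucleophile toward the alkene. It reasoned that the same two groups would have to bend away on approach, and that this would cost energy. The forecaster judged the amide to be a middling acceptor, and it expected a barrier of ordinary height for this kind of cycloaddition. For the reaction energy, the forecaster argued that pi bonds would be traded for sigma bonds, so the ring closure should release a lot of energy.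

Convention for everything below: energies are given in electronic energy at ωB97M-V/def2-TZVP//B3LYP-D3(BJ)/def2-SVP in the gas phase, unless something else is named, and a barrier is counted from the separated molecules. The saddle point, with its ring of five reacting atoms, comes out with a 3.4 kcal/mol barrier in electronic energy above the separated molecules at ωB97M-V/def2-TZVP//B3LYP-D3(BJ)/def2-SVP in the gas phase. On the height of that climb, the blind forecast of 12.5 kcal/mol for the barrier in electronic energy above the separated molecules at ωB97M-V/def2-TZVP//B3LYP-D3(BJ)/def2-SVP in the gas phase lies 9.1 kcal/mol over the calculated value. The blind forecast of -35.0 kcal/mol for the reaction energy in electronic energy between the separate, relaxed molecules of the two sides at ωB97M-V/def2-TZVP//B3LYP-D3(BJ)/def2-SVP in the gas phase lies 11.2 kcal/mol over the calculated value.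

Now the same saddle point in other kinds of energy. Going from electronic energy to electronic energy with zero-point energy at B3LYP-D3(BJ)/def2-SVP in the gas phase raises the barrier, counted from the separated molecules, by 1.9 kcal/mol. Next, going from electronic energy to enthalpy at B3LYP-D3(BJ)/def2-SVP in the gas phase moves the barrier, counted from the separated molecules, by 0.9 kcal/mol, which counts as about the same. The free-energy step is the one to remember: going from electronic energy to free energy (harmonic, 1 atm) at B3LYP-D3(BJ)/def2-SVP in the gas phase raises the barrier, counted from the separated molecules, by 15.9 kcal/mol.

Reminder on the Grimme treatment: each vibration's entropy is interpolated between harmonic oscillator and free rotor, leaning toward the rotor the softer the vibration is, while zero-point energy and enthalpy stay harmonic. With it, the calculation has a 19.4 kcal/mol barrier in free energy (low modes after Grimme, 1 atm) above the separated molecules at ωB97M-V/def2-TZVP//B3LYP-D3(BJ)/def2-SVP in the gas phase. Last comes the standard state, where the same saddle point has a 17.4 kcal/mol barrier in free energy (harmonic, 1 M) above the separated molecules at ωB97M-V/def2-TZVP//B3LYP-D3(BJ)/def2-SVP in the gas phase.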